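The forecaster could see the structures of the step and the bonds that change, and could see no computed number, neither an energy nor a length. The step as drawn is `c1(c(C)[cH:4][cH:2][c:6](Nc2cc(=O)n(CC)c([nH]2)=O)c1)CC.[CH3:1]>>[C:6]1(=CC(CC)=C(C)[CH:4][C@@H:2]1[CH3:1])Nc1[nH]c(=O)n(c(=O)c1)CC`. In kind, the step is an addition of a small carbon radical to a ring carbon of a six-membered aromatic ring. In the substrate, a six-membered carbon ring carries an ethyl group, a methyl group and, on C6, a nitrogen that links it to a second six-membered ring with two carbonyl groups and an ethyl group on a ring nitrogen. C2 stands between C6 and C4, and C2 and C4 each bear one hydrogen. C1 is the carbon of the methyl radical. In the product, C2 carries C1 and one hydrogen, C2-C4 and C6-C2 are drawn as single bonds, and the unpaired electron is drawn on C4.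

From these structures the forecaster reasoned toward a barrier and a bond length. The forecaster assumed an electronic barrier for addition to an unactivated benzene ring as its base value. It reasoned that the amino group next to C2 should lower that value. The forecaster assumed that the methyl radical would be small and nearly neutral in polarity, so that electronic effects on the rate would be weak. It argued that joining two separate species into one should cost entropy and add to the free energy barrier. The forecaster reasoned that the step should be exothermic, since the new carbon-carbon sigma bond would pay for what the ring would give up. The forecaster concluded that the transition state should be early, with the forming bond C2-C1 remaining long.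

Values are gas-phase free energy (1 atm, 298 K, Grimme's treatment of low modes), measured from the isolated molecules. OrbMol v2 (a neural network potential) supplied both energies and geometries. The computation shows a reaction energy of -4.0 kcal/mol, between the separate, relaxed molecules of the two sides. The addition of the methyl radical to C2 carries a barrier of 18.8 kcal/mol; the blind guess of 16.0 kcal/mol for the barrier ended up 2.8 kcal/mol too low. The path started from one starting conformer.

The geometry comes next. The two ring bonds at C2 appear in the computed structures with C2-C4 at 1.39 Å at the reactant end of the path and C6-C2 measuring 1.39 Å at the path's start. The same pair shows C2-C4 at 1.41 Å at the saddle and C6-C2 measuring 1.41 Å in the transition state. Then come C2-C4 measuring 1.50 Å at the product end of the path and C6-C2 measuring 1.50 Å at the product end. The bond between the methyl carbon and the ring appears with C2-C1 of length 1.54 Å at the product end of the path. The same bond also shows C2-C1 measuring 2.19 Å in the transition structure; the forecast of 2.29 Å for C2-C1 was 0.10 Å too long. The potential imitates ωB97M-V with def2-TZVPD. The energy of the separated reactants was raised by four tenths of a kcal/mol, to match DFT on like steps.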